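A: Rings first. `[C:1]([N:7]([CH2:3]c1ccccn1)[C@@H:6](C[OH:4])CC)(=[O:2])[c:5]1ccc(=O)[nH]c1`, molecule A, carries a pyridone ring bonded through C5 to the carbonyl carbon C1, and a pyridine ring attached through the methylene C3 to N7, with the ring joined at the carbon beside its ring nitrogen. The third group on N7 is C6, which holds an ethyl group and a hydroxymethyl group ending in H4.

B: `C1C([C@H]2O[C@@H]([C@H:11]1[N:13]([CH2:10]c1cn(Cc3ccccc3)nn1)[C:9]([CH3:8])=[O:12])CO2)=O`, molecule B, is built on a bridged bicycle with a ketone in one bridge and both ring oxygens on the bridgehead carbon beside that ketone. C11 sits in the ketone bridge, next to the other bridgehead, and holds N13. From N13 the methylene C10 leads to a triazole, and that triazole carries a benzyl group on a ring nitrogen.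

A: Where do the energies come from?

B: Behind both energies and geometries stands OrbMol v2, which is a neural network potential.

A: And what moves in each drawing?

B: The step, each time, is a turn about the carbon-nitrogen bond of a tertiary amide.

A: At the axis they look alike: a carbonyl carbon with its oxygen, facing a nitrogen that holds a methylene and a branched carbon. The difference sits on the carbonyl carbon, where C1 bears the pyridone ring and C9 bears the methyl group C8. The hydroxyl on the chain from C6 has a counterpart nowhere in the bicycle.

B: The molecules differ in more than the groups beside the axis.

A: Start with the pyridone amide. The side of O2 of molecule A is held by C6 before the turn and by C3 after the turn. The group joined through C1-C5 of molecule A turns as well. At the saddle point C1-N7 of molecule A comes to 1.43 Å; it is 1.36 Å before the turn and 1.37 Å after the turn. The contact H4···O2 of molecule A is 2.2 Å before the turn, 2.0 Å at the saddle point and 3.1 Å after the turn.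

B: Barriers start from the starting minimum, in gas-phase electronic energy. The climb reaches a saddle point 9.3 kcal/mol above the start for molecule A. Each barrier comes from one starting conformer only. The end of molecule A lies 1.7 kcal/mol above the start.

A: Now the acetyl group on the bicycle. C10 and C11 of molecule B trade places: C10 is on the side of O12 before the turn, C11 after the turn. At the saddle point C10 and C11 of molecule B straddle the carbonyl plane and lean toward O12. The torsion angle O12-C9-N13-C10 of molecule B is about -5° before the turn, 66° at the saddle point and about 170° after the turn. The torsion O12-C9-N13-C11 of molecule B goes from about -155° before the turn to -68° in the transition structure and to about 0° after the turn.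

B: C9-N13 of molecule B moves from 1.38 Å through 1.44 Å in the transition state to 1.36 Å. The total of the bond angles around N13 of molecule B is 353° before the turn, about 340° at the transition state and 359° after the turn. At the transition state C9-O12 of molecule B comes to 1.21 Å; it is 1.22 Å before the turn and 1.22 Å after the turn. At the transition state C9-C8 of molecule B comes to 1.50 Å; it is 1.51 Å before the turn and 1.51 Å after the turn.

A: This turn passes through a saddle point 15.3 kcal/mol above the start for molecule B, and the end faces a barrier of 14.3 kcal/mol for the way back of molecule B. The end of molecule B lies 1.0 kcal/mol above the start.

B: OrbMol v2 imitates ωB97M-V with def2-TZVPD.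

A: And how far did the search go?

B: Each molecule has one computed transition state here, and others may exist.

A: Which of the pair climbs further, then?

B: Molecule B has the higher barrier, 6.0 kcal/mol above that of molecule A.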